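`Br[C:1]([CH:8]=[CH2:4])=[CH2:9].N#C[C:5](C#N)=[CH2:3]`

Six atoms, C1, C8, C4, C5, C3 and C9, make up the ring of reacting atoms at the saddle point of the step `Br[C:1]([CH:8]=[CH2:4])=[CH2:9].N#C[C:5](C#N)=[CH2:3]>>N#C[C:5]1(C#N)[CH2:4][CH:8]=[C:1](Br)[CH2:9][CH2:3]1`. The step drawn here, read from left to right, is a Diels-Alder reaction.

The structures as drawn say what has to change. One partner is a chain of four carbons, C4, C8, C1 and C9, with a bromine on C1. The other carries two cyano groups on C5 and has a methylene end at C3. C4-C5 forms and C9-C3 forms, and these two new bonds close the six-membered ring of the product. C8-C1 rises to a double bond. C4-C8 drops to a single bond, C1-C9 drops to a single bond and C5-C3 drops to a single bond.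

The saddle point and the minima on both sides were optimised at B3LYP-D3(BJ)/def2-SVP in the gas phase, the geometry's own level. Each of the other levels discussed in this case is a single point on those structures. A barrier quoted for this step is always a barrier at some level. How far does the number differ from one level to another? What does the dispersion term contribute at the geometry's own level? These questions concern this one saddle point and go no wider. What follows is electronic energy at B3LYP-D3(BJ)/def2-SVP in the gas phase, with each barrier counted from the separated molecules, wherever nothing else is named.

The shifts come before the barriers themselves. The dispersion term stands at the head of the sequence: at B3LYP-D3(BJ)/def2-SVP, in electronic energy, the D3(BJ) dispersion term lowers the barrier, counted from the separated molecules, by 8.6 kcal/mol. Then the basis set is exchanged: going from B3LYP-D3(BJ)/def2-SVP to B3LYP-D3(BJ)/6-31G(d)//B3LYP-D3(BJ)/def2-SVP, in electronic energy in the gas phase, moves the barrier, counted from the separated molecules, by 0.7 kcal/mol: the two values count as about the same. Three levels with other functionals remain, and the next of them keeps that exchanged basis set. For this one, going from B3LYP-D3(BJ)/def2-SVP to M06-2X/6-31G(d)//B3LYP-D3(BJ)/def2-SVP, in electronic energy in the gas phase, raises the barrier, counted from the separated molecules, by 3.5 kcal/mol. Back on the basis set of the geometry's own level, going from B3LYP-D3(BJ)/def2-SVP to PBE0-D3(BJ)/def2-SVP//B3LYP-D3(BJ)/def2-SVP, in electronic energy in the gas phase, lowers the barrier, counted from the separated molecules, by 2.0 kcal/mol. Finally, going from B3LYP-D3(BJ)/def2-SVP to ωB97X-D/def2-SVP//B3LYP-D3(BJ)/def2-SVP, in electronic energy in the gas phase, raises the barrier, counted from the separated molecules, by 3.7 kcal/mol.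

Now the barriers themselves, in that same order of levels, with the geometry's own level at the head. Keeping the structures of the saddle point and of the minima on both sides as B3LYP-D3(BJ)/def2-SVP gave them, the barrier in electronic energy above the separated molecules in the gas phase is 6.4 kcal/mol at B3LYP-D3(BJ)/def2-SVP, 15.0 kcal/mol at B3LYP/def2-SVP, 5.7 kcal/mol at B3LYP-D3(BJ)/6-31G(d), 9.9 kcal/mol at M06-2X/6-31G(d), 4.4 kcal/mol at PBE0-D3(BJ)/def2-SVP and 10.1 kcal/mol at ωB97X-D/def2-SVP.

What does the whole change, from the two reactants to the ring of the product, come to at each level? The calculation assigns the step a -45.3 kcal/mol reaction energy in electronic energy between the separate, relaxed molecules of the two sides at B3LYP-D3(BJ)/def2-SVP in the gas phase. Beside it stands a -37.1 kcal/mol reaction energy in electronic energy between the separate, relaxed molecules of the two sides at B3LYP/def2-SVP//B3LYP-D3(BJ)/def2-SVP in the gas phase. Next come a -45.7 kcal/mol reaction energy in electronic energy between the separate, relaxed molecules of the two sides at B3LYP-D3(BJ)/6-31G(d)//B3LYP-D3(BJ)/def2-SVP in the gas phase and a -51.7 kcal/mol reaction energy in electronic energy between the separate, relaxed molecules of the two sides at M06-2X/6-31G(d)//B3LYP-D3(BJ)/def2-SVP in the gas phase. The remaining two levels give a -55.8 kcal/mol reaction energy in electronic energy between the separate, relaxed molecules of the two sides at PBE0-D3(BJ)/def2-SVP//B3LYP-D3(BJ)/def2-SVP in the gas phase and a -53.6 kcal/mol reaction energy in electronic energy between the separate, relaxed molecules of the two sides at ωB97X-D/def2-SVP//B3LYP-D3(BJ)/def2-SVP in the gas phase.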